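Start with what hangs on the three-carbon unit in `c1ccc(C[C:3](=[CH2:6])[CH2:5][N:4]=[N+:1]=[N-:8])cc1>>c1ccc(C[C:3]([CH2:6][N:8]=[N+:1]=[N-:4])=[CH2:5])cc1`: C3 in the middle carries the benzyl group, C5 carries two hydrogens and the azide group, and C6 is a methylene end with two hydrogens. As drawn, from left to right, this step is a [3,3]-sigmatropic shift of an allylic azide (Winstein rearrangement). The molecules on the two sides of this step are the same, though atoms have changed places: the step is degenerate. In the reactant the azide is tied to carbon through N4, with N1 in the middle of the nitrogen chain bearing the formal plus charge and N8 at the free end bearing the formal minus charge. C3 and C6 share the carbon-carbon double bond, and C5 is joined to C3 by a single bond. The two reacting carbons, C5 and C6, are both joined to C3, and the two reacting nitrogens, N4 and N8, are both joined to N1. Across the arrow, N8-C6 forms and N4-C5 breaks. C3-C6 drops to a single bond, and C5-C3 rises to a double bond. In the product the azide is tied through N8 to C6, N4 is the free end with the formal minus charge, and C5 is the methylene end. The geometries are those optimised in the gas phase, and a solvent model enters by single-point energies on them; all barriers rest on electronic energies from B3LYP-D3(BJ)/def2-SVP; the zero of every barrier is the reactant at its lowest located minimum. For this step a barrier of 26.2 kcal/mol in the gas phase stands beside one of 25.0 kcal/mol in a conductor-like polarizable continuum model of toluene; that makes a shift of -1.2 kcal/mol. Among the steps counted for the class, 140 in all, the barrier shifts by a median of -0.9 kcal/mol, in eight of ten steps by -1.4 kcal/mol to -0.4 kcal/mol; this step belongs to those counted and lies within that span. Should a further step of the class come up, its barrier in the gas phase less 0.9 kcal/mol stands for the one in the conductor-like model of toluene; the margin on that is 0.5 kcal/mol, the span's greatest distance from the median; no error of a continuum model is in that margin, only the spread of the shift; the margin of this class is larger than half of its median shift (0.5 kcal/mol against 0.9 kcal/mol): in eight of ten counted steps the barrier shifts the same way, by -1.4 kcal/mol at one end and -0.4 kcal/mol at the other. Worked through for this step, 26.2 kcal/mol less 0.9 kcal/mol equals 25.3 kcal/mol; computed in the conductor-like model of toluene, the barrier is 25.0 kcal/mol; the gap, 0.3 kcal/mol, lies inside the margin; had nothing been taken off, 1.2 kcal/mol would lie between the two.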